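`C[C:4](=[O:9])[CH:1]=[C:10]=[O:5].Fc1cccc([CH:7]=[O:3])c1`

Two bonds to make, O9-C7 and C10-O3, and none to break outright, in `C[C:4](=[O:9])[CH:1]=[C:10]=[O:5].Fc1cccc([CH:7]=[O:3])c1>>C[C:4]1=[CH:1][C:10](=[O:5])[O:3][C@H:7](c2cccc(F)c2)[O:9]1`. As drawn, from left to right, this step is a [4+2] cycloaddition of an alpha-oxoketene with a carbonyl compound to a 1,3-dioxin-4-one.

Left side, first molecule: `C[C:4](=[O:9])[CH:1]=[C:10]=[O:5]`, a chain of four carbons. A methyl group sits on C4, and C4 is double-bonded to O9. Next along the chain comes C1, which carries one hydrogen. C10 is the ketene carbon at the end, with double bonds to both C1 and O5.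

Left side, second molecule: `[O:3]=[CH:7]c1cccc(F)c1`, meta-fluorobenzaldehyde. C7 is the aldehyde carbon: it carries one hydrogen and the ring, and it is double-bonded to O3. The fluorine sits on the ring, meta to C7.

Right side: `C[C:4]1=[CH:1][C:10](=[O:5])[O:3][C@H:7](c2cccc(F)c2)[O:9]1`, one molecule from the two. Its six-membered ring runs C4, C1, C10, O3, C7, O9 and back to C4. Four of those ring atoms come from the ketene and two from the aldehyde.

Beyond the two new bonds, the drawing changes four others. C7-O3 drops to a single bond. O9-C4 drops to a single bond. C1-C10 drops to a single bond. C4-C1 rises to a double bond.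

Now for what sits on the ring. C4 carries the methyl group, and C1 carries its hydrogen. O5 stands outside the ring as the carbonyl oxygen on C10. C7 has four different neighbours, namely hydrogen, the fluorinated ring, O3 and O9, and it is drawn with one configuration.

A reaction energy is the difference between the separate, relaxed molecules of the two sides; all energies are electronic energies in the gas phase; the two levels differ in how the energy is computed, not in the structures: the geometries are those of B3LYP-D3(BJ)/def2-SVP. At B3LYP-D3(BJ)/def2-SVP this step's reaction energy is -28.7 kcal/mol; at B3LYP-D3(BJ)/def2-TZVP it is -21.4 kcal/mol: a shift of +7.3 kcal/mol. In this class, with 473 steps counted, the median shift is +7.6 kcal/mol, with eight of ten between +6.4 kcal/mol and +9.2 kcal/mol; this step is among those counted and lies inside that span. For a further step of this class, add 7.6 kcal/mol to its reaction energy at B3LYP-D3(BJ)/def2-SVP to estimate the one at B3LYP-D3(BJ)/def2-TZVP, with a margin of 1.6 kcal/mol, as far as that span reaches from the median; such a margin covers the move from one level to the other and says nothing of the error left at the second. For this step the rule yields -28.7 kcal/mol plus 7.6 kcal/mol, that is -21.1 kcal/mol; the value computed at B3LYP-D3(BJ)/def2-TZVP is -21.4 kcal/mol, a gap of 0.3 kcal/mol, inside the margin. For steps of this kind the more reliable ωB97M-V/def2-TZVP puts the reaction energy about 6 kcal/mol lower than B3LYP-D3(BJ)/def2-TZVP does, which would make it about -27 kcal/mol for this step.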